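How high is the barrier when this cobalt hydride hands its hydrogen to the alkene? The drawing sets out the step and comes first. `[CoH:1]<-1(<-[C-]#[O+])(<-[C-]#[O+])(<-[CH2:2]=[CH:5]1Cc1cc(/C=C/C(=O)/C=C/c2c(cccc2)Cl)ccc1OC)<-[C-:3]#[O+]>>[Co:1]([CH2:2][CH2:5]Cc1c(ccc(/C=C/C(=O)/C=C/c2c(Cl)cccc2)c1)OC)(<-[C-]#[O+])(<-[C-]#[O+])<-[C-:3]#[O+]`. Arrows mark ligand atoms that lend electrons to the metal, and arrows from neighbouring carbons stand for one side-on hold. At the start Co1 carries three carbon monoxide ligands, and it also holds H1 and the side-on alkene C2-C5. The alkene starts lined up with the bond from Co1 to H1. As drawn, the step is an insertion of an alkene into a cobalt-hydrogen bond that gives the linear alkyl. C5 carries a methylene group joined to an aryl ring, and that ring bears a methoxy group and a dienone chain ending in a chlorophenyl ring. Both geometries and energies were produced by a neural network potential named OrbMol v2; OrbMol v2 was fitted to ωB97M-V/def2-TZVPD, and a small network taught at that level on like steps corrected both geometries and energies. At the start C3 stands opposite H1 on Co1, and at the end it stands beside H1.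

The forecaster had the structures, the type of step, the method and a remark on the start, and no number. The forecaster reasoned that the alkene, already in place beside the hydride, needed little reorganisation. It judged that the strong acceptor ligands left the metal electron-poor and the metal-hydrogen bond weak and mobile, and it expected a very easy migration. It then added a little to its barrier, reasoning that the benzyl-type group on C5 brought mild crowding and held the alkene slightly tighter than a simple olefin does. It judged the remote dienone and chlorinated ring almost irrelevant and expected little change from the methoxy group. The forecaster reasoned that a side-on contact from the new C5-H1 bond recovered much of the lost alkene hold, and that strong new metal-carbon and carbon-hydrogen bonds left the step moderately downhill. From an easy, exothermic step it expected an early saddle point, with Co1-H1 stretched only slightly and C5-H1 still long.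

Gas-phase electronic energy is meant, counted from the starting form. The calculation answers the opening question with a saddle point 1.2 kcal/mol above the start. One initial conformer stands behind the barrier. For the barrier the forecast came to 5.0 kcal/mol, 3.8 kcal/mol too high. The end lies 6.1 kcal/mol below the start. For the end minus the start the guess came to -6.0 kcal/mol, 0.1 kcal/mol too high. The product form faces a return barrier of 7.3 kcal/mol. One barrier of the step, forward or back, is near the error of the method.

The bonds at the reacting centre come next. C5-H1 forms while Co1-H1 and Co1-C5 turn into an agostic contact. At the transition state C5-H1 is 1.65 Å, in the product form 1.18 Å. On C5-H1 at the saddle point the forecaster gave 1.70 Å, which is 0.05 Å too long. Co1-H1 moves from 1.48 Å through 1.50 Å at the saddle to 1.73 Å. The guess for Co1-H1 at the saddle point, 1.54 Å, proved 0.04 Å too long. In the reactant form Co1-C5 is 2.25 Å, at the saddle point 2.15 Å, in the product form 2.22 Å. Though it is not drawn, at the end H1 and C5 are still held by Co1, an agostic contact. C5-C2 goes from 1.36 Å through 1.40 Å in the transition structure to 1.50 Å. Co1-C2 is 2.08 Å at the transition state and 1.97 Å in the product form. The angle C2-Co1-H1 is 88° in the transition structure, and at the transition state the angle Co1-H1-C5 comes to 86°. At the transition state Co1-C3 measures 1.78 Å; it is 1.80 Å in the reactant form and 1.77 Å in the product form.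

The complex was computed as a singlet throughout. Zero-point energy is missing from the electronic energies, while a hydrogen moves in this step. Forms with the ligands rearranged were not computed. No other reactive group of the molecule was tried. Which carbon ends on cobalt was set by the drawing and not found by the calculation.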